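Note to self, reading the bonds off `C[C:2](C)=[N+:9]=[N-:8].CC(C)(C)[C:4]#[C:3]C>>CC(C)(C)[C:4]1=[C:3](C)[N:8]=[N:9][C:2]1(C)C`: two bonds form, C2-C4 and N8-C3. Nothing has to break outright. C2-N9 drops to a single bond, and C4-C3 is drawn triple on the left and double on the right. C2 is the diazo carbon and carries two methyl groups. N9 is the central nitrogen with the formal positive charge, and N8 is the terminal one with the formal negative charge. On the alkyne, C4 bears the tert-butyl group and C3 a methyl group. In the product as drawn, C2, C4, C3, N8 and N9 make up a five-membered ring.

As drawn, from left to right, this step is a 1,3-dipolar cycloaddition of a diazo compound to an alkyne.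

The geometry work happened once: the saddle point and the minima on both sides were optimised at B3LYP-D3(BJ)/def2-SVP in gas phase. At that saddle point the reacting atoms form a ring of five atoms. Every other level is a single point on those structures. So what is open? How high is the saddle point above the complex at each level? How far apart do the levels put it? And how much does the reaction energy differ from one level to the next?

Convention for these notes: what follows is electronic energy at B3LYP-D3(BJ)/def2-SVP in the gas phase, with each barrier counted from the complex of the two partners, wherever nothing else is named.

Shifts come next, one level at a time. The dispersion term gets its own line. At B3LYP-D3(BJ)/def2-SVP, in electronic energy, the D3(BJ) dispersion term lowers the barrier, counted from the complex of the two partners, by 3.2 kcal/mol. The next level in line has another name and keeps the basis set. From B3LYP-D3(BJ)/def2-SVP to ωB97X-D/def2-SVP//B3LYP-D3(BJ)/def2-SVP the barrier, counted from the complex of the two partners, rises by 2.8 kcal/mol; both barriers are in electronic energy in the gas phase. Then the basis set changes as well, and from B3LYP-D3(BJ)/def2-SVP to ωB97X-D/6-311+G(d,p)//B3LYP-D3(BJ)/def2-SVP the barrier, counted from the complex of the two partners, rises by 2.6 kcal/mol; both barriers are in electronic energy in the gas phase.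

Now the barriers themselves, in the same order of levels. Reaching the saddle point costs a 21.7 kcal/mol barrier at B3LYP-D3(BJ)/def2-SVP in the gas phase, in electronic energy, above the complex of the two partners. Next in line is a 24.9 kcal/mol barrier at B3LYP/def2-SVP//B3LYP-D3(BJ)/def2-SVP in the gas phase, in electronic energy, above the complex of the two partners. Then comes a 24.5 kcal/mol barrier at ωB97X-D/def2-SVP//B3LYP-D3(BJ)/def2-SVP in the gas phase, in electronic energy, above the complex of the two partners. The last single point gives a 24.3 kcal/mol barrier at ωB97X-D/6-311+G(d,p)//B3LYP-D3(BJ)/def2-SVP in the gas phase, in electronic energy, above the complex of the two partners.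

Now the reaction energies, in that order again. The calculation starts from a reaction energy of -44.6 kcal/mol at B3LYP-D3(BJ)/def2-SVP in the gas phase, in electronic energy, between the minima at the two ends of the path. Next in line is a reaction energy of -39.5 kcal/mol at B3LYP/def2-SVP//B3LYP-D3(BJ)/def2-SVP in the gas phase, in electronic energy, between the minima at the two ends of the path. Then comes a reaction energy of -51.6 kcal/mol at ωB97X-D/def2-SVP//B3LYP-D3(BJ)/def2-SVP in the gas phase, in electronic energy, between the minima at the two ends of the path. The last single point gives a reaction energy of -50.3 kcal/mol at ωB97X-D/6-311+G(d,p)//B3LYP-D3(BJ)/def2-SVP in the gas phase, in electronic energy, between the minima at the two ends of the path.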